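Which groups sit on or next to the reacting atoms? The drawing of the step answers that: `c1ccc(C[N+:5]([CH-:3][CH:8]=[CH2:6])=[CH2:4])cc1>>c1ccc(C[N:5]2[CH:3]=[CH:8][CH2:6][CH2:4]2)cc1`. N5 bears a benzyl group, joined through its methylene carbon, and this is the one substituent on the reacting atoms that is neither a hydrogen nor a member of the reacting chain. The phenyl ring of that group stands one carbon away from N5 and carries no label. C4 and C6 are plain methylene ends, each with two hydrogens and no other group. C3 and C8 each carry one hydrogen.

The step drawn here, read from left to right, is a 1,5-electrocyclisation of a C-vinyl azomethine ylide.

How are the labelled atoms linked on the left? They form an open chain of five atoms. C4 is double-bonded to N5, N5 is singly bonded to C3, C3 is singly bonded to C8, and C8 is double-bonded to C6. The formal charges sit on two neighbouring atoms, plus on N5 and minus on C3, and the molecule as a whole is neutral. The two ends of the chain are C4 and C6.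

What stands on the right? The same five atoms now make a ring: N5, C3, C8, C6 and C4, in that order around a five-membered ring. The structure carries no formal charges. Its one double bond within the ring lies between C3 and C8, and the benzyl group remains on N5.

Which bonds change between the two drawings? C4-C6 forms, and this new bond joins the two methylene ends of the chain and closes the ring. It is the one bond that forms, and no bond breaks. C3-C8 rises to a double bond. C8-C6 drops to a single bond. N5-C4 drops to a single bond.

Does any hydrogen move? None does. C3 and C8 keep one hydrogen each, and C4 and C6 keep two each. The benzyl group takes part in none of the bond changes as drawn, and the whole reactant becomes the whole product with no atom gained or lost.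

Counted from the minimum at the reactant end of the path, the energies are electronic, at B3LYP-D3(BJ)/def2-SVP in the gas phase; how far a bond has come is measured by the share made of its change in Wiberg bond order from end to end of the path. 11.7 kcal/mol is the barrier, -37.2 kcal/mol the reaction energy. The saddle point has C4-C6 at 2.45 Å (bond order 0.45).

At the saddle point the forming bond has come 33% of its way; its class, 95 steps computed alike, has a median of 31%, with eight of ten from 30% to 33%: this step lies at the upper edge of that span, within a point of its end. Up to a reaction energy of -40.9 kcal/mol, their median, these steps make up the more downhill half, with saddle points at a median of 31%; the other half at 32%: within a point of each other: in this class the two halves do not part; this step is of the less downhill half. Beside two other classes computed alike, from the most downhill on, each with its median reaction energy and the median of how far the bonds have come at its saddle points: this step's own class, 95 steps: -40.9 kcal/mol, 31%; 75 steps of the kind a transfer of two hydrogens from formic acid to an imine, drawn as one step: -19.4 kcal/mol, 50%; 72 steps of the kind a [2,3]-sigmatropic rearrangement of a propargylic sulfenate to an allenyl sulfoxide: +4.1 kcal/mol, 50%. In this step's class the bonds have come within 2 points of the class's median in eight of ten or more of the steps: so much to allow for on a next step of the class. At the more reliable ωB97M-V/def2-TZVP the median reaction energy for the [2,3]-sigmatropic rearrangement of a propargylic sulfenate to an allenyl sulfoxide would be about -4 kcal/mol in place of +4.1 kcal/mol, so over half of the steps counted for it are downhill, not uphill.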